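`C/[C:7](C(N)=O)=[C:6](/[OH:2])[CH2:5]C`

Two bonds carry this step: C5-C7 forms and C5-C6 breaks. The reactant `C/[C:7](C(N)=O)=[C:6](/[OH:2])[CH2:5]C` is an enol. Its hydroxyl oxygen O2 sits on C6, and C6 is doubly bonded to C7, the carbon that bears a methyl group and the primary amide group. C5 is the methylene carbon of the ethyl group attached to C6. In the product `[H]/[O+:2]=[C-:6]\[C:7](C)(C(N)=O)[CH2:5]C` the whole ethyl group stands on C7, which now has four carbon neighbours. C6 keeps only C7 and O2 as neighbours and is drawn with a formal negative charge, next to a formal positive charge on O2. In the drawn structures C6-C7 drops to a single bond, and C6-O2 rises to a double bond. The migration is thus a shift of an alkyl group between adjacent carbons, and at the saddle point the reacting atoms C5, C6 and C7 form a ring of three atoms.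

The saddle point and the minima on both sides of it were optimised at B3LYP-D3(BJ)/def2-SVP; every other level discussed below enters as a single point on those geometries. Two questions are open for this case. How high is the barrier for moving C5 across? How much does that number move when the level is changed?

On conventions, barriers are counted from the minimum at the reactant end of the path; unless something else is named they are given in electronic energy, in the gas phase, at B3LYP-D3(BJ)/def2-SVP. At the geometry's own level the step has a barrier in electronic energy above the minimum at the reactant end of the path at B3LYP-D3(BJ)/def2-SVP in the gas phase that comes to 93.4 kcal/mol. The product minimum is reached with a reaction energy in electronic energy between the minima at the two ends of the path at B3LYP-D3(BJ)/def2-SVP in the gas phase that comes to 57.8 kcal/mol.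

The nearest relative by name comes next, and it yields a barrier in electronic energy above the minimum at the reactant end of the path at B3LYP/def2-SVP//B3LYP-D3(BJ)/def2-SVP in the gas phase that comes to 94.7 kcal/mol. Against the geometry's own level, in electronic energy in the gas phase, the change from B3LYP-D3(BJ)/def2-SVP to B3LYP/def2-SVP//B3LYP-D3(BJ)/def2-SVP raises the barrier, counted from the minimum at the reactant end of the path, by 1.2 kcal/mol. The reaction energy changes as well, and here the step has a reaction energy in electronic energy between the minima at the two ends of the path at B3LYP/def2-SVP//B3LYP-D3(BJ)/def2-SVP in the gas phase that comes to 59.7 kcal/mol.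

The two remaining levels share a basis set. One of them returns a barrier in electronic energy above the minimum at the reactant end of the path at M06-2X/def2-TZVP//B3LYP-D3(BJ)/def2-SVP in the gas phase that comes to 91.5 kcal/mol. For this level, in electronic energy in the gas phase, the change from B3LYP-D3(BJ)/def2-SVP to M06-2X/def2-TZVP//B3LYP-D3(BJ)/def2-SVP lowers the barrier, counted from the minimum at the reactant end of the path, by 1.9 kcal/mol. The two minima are separated by a reaction energy in electronic energy between the minima at the two ends of the path at M06-2X/def2-TZVP//B3LYP-D3(BJ)/def2-SVP in the gas phase that comes to 55.6 kcal/mol.

The remaining level assigns to the same saddle point a barrier in electronic energy above the minimum at the reactant end of the path at ωB97M-V/def2-TZVP//B3LYP-D3(BJ)/def2-SVP in the gas phase that comes to 90.7 kcal/mol. The accompanying value for the two ends of the path is a reaction energy in electronic energy between the minima at the two ends of the path at ωB97M-V/def2-TZVP//B3LYP-D3(BJ)/def2-SVP in the gas phase that comes to 53.7 kcal/mol. As for the displacement of the barrier, in electronic energy in the gas phase, the change from B3LYP-D3(BJ)/def2-SVP to ωB97M-V/def2-TZVP//B3LYP-D3(BJ)/def2-SVP lowers the barrier, counted from the minimum at the reactant end of the path, by 2.8 kcal/mol.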